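How does this sulfur ring come open, and what does the opening cost?

Let us take that the way a forecaster did who worked blind, and begin with what that forecaster could see, and what it could not. It could see the structures, the bonds that change, the level of theory, the medium and what was being asked. It could see no number from the calculation. Everything else had to come from chemical reasoning, and you and I can start from the same drawing. Here is the step as drawn: `COC(=O)C[C:2]1=[CH:7][CH:8]=[CH:4][C:1](C)(C)[S:9]1>>COC(=O)C[C:2](/[CH:7]=[CH:8]\[CH:4]=[C:1](C)C)=[S:9]`.

As drawn, from left to right, this step is a six-electron ring opening of a 2H-thiopyran, in which the bond from sulfur to the saturated ring carbon breaks, to an open-chain thiocarbonyl compound with a cis middle double bond.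

Now read the drawing slowly. The ring has six atoms: S9, C2, C7, C8, C4 and C1. C1 is the saturated ring carbon and bears two methyl groups. C2 bears a methylene that leads to the ester group. S9-C1 breaks. S9-C2 rises to a double bond, C1-C4 rises to a double bond, and C8-C7 rises to a double bond. C4-C8 drops to a single bond, and C7-C2 drops to a single bond. Keep those labels in view. Each number further on belongs to one of them.

Before any number, here is what the forecaster made of this. The forecaster reasoned that sulfur would make the ring bond long and soft. The forecaster expected S9-C1 to be clearly stretched at the transition state. It reasoned that the stretch should start from the ordinary length of a carbon-sulfur single bond. The forecaster reasoned that the thioketone in the product would carry a weak pi bond, so the open form should not be strongly favoured. The forecaster thought that the pi system would have to twist considerably before the thiocarbonyl formed. From these two points it concluded that the transition state should be central. The forecaster judged that a substituted thiopyran of this kind should open over a barrier that one figure could describe.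

Now let us turn to the calculation and take one item at a time. The path comes first. The path has a single stage, and the saddle point has a single imaginary frequency of 281i cm-1.

Next, look at the ring bond itself. The optimised structures have an S9-C1 distance of 1.86 Å at the reactant end of the path and an S9-C1 distance of 2.63 Å at the transition state. The forecast of 2.35 Å for S9-C1 turned out 0.28 Å too short.

One definition helps at this stage: by bond order is meant the Wiberg bond order in the IAO basis, by charge the IAO charge, at B3LYP-D3(BJ)/def2-SVP. The question now is how far the bonds have come at that saddle point. The breaking bond shows an S9-C1 bond order of 0.29 at the transition state, and S9-C1 stands at 72% of its change in bond order. For the three bonds that end up double, the saddle point carries an S9-C2 bond order of 1.50, a C1-C4 bond order of 1.44 and a C8-C7 bond order of 1.44. For the two that end up single, it carries a C4-C8 bond order of 1.38 and a C7-C2 bond order of 1.35. The blind forecast that the transition state would be central does not hold: this is a late transition state.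

That leaves the cost you asked about. For the energies, energies are given in electronic energy at ωB97X-D/def2-SVP//B3LYP-D3(BJ)/def2-SVP in the gas phase and a barrier is counted from the reactant at its lowest located minimum, unless something else is named. The end of the step is a good place to begin, and the step as a whole comes with a reaction energy of 17.3 kcal/mol between the reactant and the product, each at its lowest located minimum, in electronic energy at ωB97X-D/def2-SVP//B3LYP-D3(BJ)/def2-SVP in the gas phase.

Does the surrounding medium change the picture? At B3LYP-D3(BJ)/def2-SVP, in electronic energy, the SMD (solvation model based on density) continuum model of toluene in place of the gas phase moves the barrier, counted from the reactant at its lowest located minimum, by 0.4 kcal/mol: the two values count as about the same. At B3LYP-D3(BJ)/def2-SVP, in electronic energy, the SMD (solvation model based on density) continuum model of acetonitrile in place of the gas phase moves the barrier, counted from the reactant at its lowest located minimum, by 0.1 kcal/mol: the two values count as about the same.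

Last comes the height of the barrier itself, where several functionals can be set side by side on the same geometries. On the geometries optimised at B3LYP-D3(BJ)/def2-SVP, the saddle point's and those of the minima on both sides, the barrier in electronic energy above the reactant at its lowest located minimum in the gas phase comes to 24.8 kcal/mol at B3LYP-D3(BJ)/def2-SVP, 30.3 kcal/mol at M06-2X/6-311+G(d,p), 28.9 kcal/mol at PBE0-D3(BJ)/def2-SVP, 29.3 kcal/mol at PBE0-D3(BJ)/def2-TZVP and 30.8 kcal/mol at ωB97X-D/def2-SVP. The blind forecast of 28.0 kcal/mol for the barrier in electronic energy above the reactant at its lowest located minimum at ωB97X-D/def2-SVP//B3LYP-D3(BJ)/def2-SVP in the gas phase turned out 2.8 kcal/mol too low.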